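We start at the reactant end of the path and put the step on the board: `COc1ccc(C[S:7]C)cc1.C#C[CH2:2][Br:5]>>C#C[CH2:2][S@@+:7](C)Cc1ccc(OC)cc1.[Br-:5]`. The step drawn here, read from left to right, is a bimolecular alkylation of a sulfide by an alkyl halide to a sulfonium salt. Let us read the left side atom by atom. In the sulfide, S7 carries two carbons, a methyl group and a methylene group; that methylene is joined to a benzene ring, and the ring bears a methoxy group para to it. In the alkyl halide, C2 is a methylene carbon with two heavy neighbours: Br5 and one end of a carbon-carbon triple bond. The other end of that triple bond carries a hydrogen. Neither molecule on the left carries a formal charge. Now the right side. S7 carries three carbons and a formal positive charge, and Br5 stands alone with a formal negative charge. The methyl group, the ring, the methoxy group and the triple bond are drawn alike on both sides. Two bonds change: S7-C2 forms and C2-Br5 breaks. C2 is the one atom that both bonds share.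

We want the energy and the bond orders along the way, so we fix our terms. The level is B3LYP-D3(BJ)/ma-def2-SVP (with p functions on hydrogen) in a conductor-like polarizable continuum model of acetonitrile and the energies are given in electronic energy, unless something else is named; a barrier is counted from the complex of the two partners; the geometries were optimised in that medium too. The bond orders are of Wiberg's kind, in the IAO basis.

Our eyes go to S7, C2 and Br5. 4% into the stretch of the path in which the bonds change, the electronic energy at B3LYP-D3(BJ)/ma-def2-SVP (with p functions on hydrogen) in a conductor-like polarizable continuum model of acetonitrile stands at 2.9 kcal/mol above the complex of the two partners; S7-C2 is 3.03 Å long (bond order 0.05), C2-Br5 is 2.11 Å long (0.85). The path has a single stage.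

Where does the transition state lie? The transition state comes at 47% of the stretch of the path in which the bonds change. How far have the bond changes come at that saddle point? Judged by how far the bond changes have come at the transition state, 46% on average (under 40% early, over 60% late), the transition state is central; the per cent of the stretch says where it lies on the way, which is another measure.

How high is the barrier? The calculation finds a barrier of 10.7 kcal/mol in electronic energy above the complex of the two partners at B3LYP-D3(BJ)/ma-def2-SVP (with p functions on hydrogen) in a conductor-like polarizable continuum model of acetonitrile. Beside it stands a barrier of 19.1 kcal/mol in electronic energy above the complex of the two partners at ωB97M-V/def2-TZVP//B3LYP-D3(BJ)/ma-def2-SVP (with p functions on hydrogen) in a conductor-like polarizable continuum model of acetonitrile.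

What do S7-C2 and C2-Br5 look like at the transition state? 47% into the stretch of the path in which the bonds change, the electronic energy at B3LYP-D3(BJ)/ma-def2-SVP (with p functions on hydrogen) in a conductor-like polarizable continuum model of acetonitrile stands at 10.7 kcal/mol above the complex of the two partners; S7-C2 is 2.58 Å long (bond order 0.33), C2-Br5 is 2.57 Å long (0.41). At 47% of that stretch the path is not yet at its end: the energy there lies 21.6 kcal/mol above the minimum at the product end of the path. The path has a reaction energy of -10.9 kcal/mol in electronic energy between the minima at the two ends of the path at B3LYP-D3(BJ)/ma-def2-SVP (with p functions on hydrogen) in a conductor-like polarizable continuum model of acetonitrile.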